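`F/[CH:8]=[CH:1]/[CH:2]=[CH:9]\[CH:3]=[C:6](\c1ccccc1)[CH3:5]`

The bond H5-C8 has to form and the bond H5-C5 has to break in `F/[CH:8]=[CH:1]/[CH:2]=[CH:9]\[CH:3]=[C:6](\c1ccccc1)[CH3:5]>>F[CH2:8]/[CH:1]=[CH:2]\[CH:9]=[CH:3]/[C:6](c1ccccc1)=[CH2:5]`. H5 starts on C5, the methyl carbon attached to C6, and ends on C8, the carbon that carries the fluorine. C6 also bears the phenyl ring.

The carbons between C5 and C8 run C6, C3, C9, C2, C1, and the drawn double bonds move along that chain. C5-C6 rises to a double bond, C3-C9 rises to a double bond, and C2-C1 rises to a double bond. C6-C3 drops to a single bond, C9-C2 drops to a single bond, and C1-C8 drops to a single bond. 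

As drawn, from left to right, this step is a [1,7]-sigmatropic hydrogen shift.

Two questions stay open. How high is the saddle point on the way from one structure to the other? And is that height one number, or does it change with the kind of energy that is quoted?

What follows is electronic energy at ωB97M-V/def2-TZVP on geometries from B3LYP-D3(BJ)/def2-SVP in the gas phase wherever nothing else is named, with each barrier counted from the reactant at its lowest located minimum. For this shift of H5 the calculation finds a barrier in electronic energy above the reactant at its lowest located minimum at ωB97M-V/def2-TZVP//B3LYP-D3(BJ)/def2-SVP in the gas phase that comes to 30.3 kcal/mol. Every other kind of energy below starts from this bare electronic figure.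

What happens once the molecule is allowed to vibrate? Zero-point energy is the vibrational energy that a molecule keeps even at absolute zero, and reactant and saddle point each carry their own amount of it. With that term in place, the hydrogen shift has a barrier in electronic energy with zero-point energy above the reactant at its lowest located minimum at ωB97M-V/def2-TZVP//B3LYP-D3(BJ)/def2-SVP in the gas phase that comes to 27.8 kcal/mol.

Enthalpy comes next, and the question is where the saddle point stands on that scale. The step shows a barrier in enthalpy above the reactant at its lowest located minimum at ωB97M-V/def2-TZVP//B3LYP-D3(BJ)/def2-SVP in the gas phase that comes to 26.8 kcal/mol. Going from electronic energy to enthalpy at B3LYP-D3(BJ)/def2-SVP in the gas phase lowers the barrier, counted from the reactant at its lowest located minimum, by 3.5 kcal/mol.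

Now the free energy, with all modes treated as harmonic. The hydrogen shift faces a barrier in free energy (harmonic, 1 atm) above the reactant at its lowest located minimum at ωB97M-V/def2-TZVP//B3LYP-D3(BJ)/def2-SVP in the gas phase that comes to 29.7 kcal/mol. Going from electronic energy to free energy (harmonic, 1 atm) at B3LYP-D3(BJ)/def2-SVP in the gas phase moves the barrier, counted from the reactant at its lowest located minimum, by 0.6 kcal/mol, which counts as about the same.

What does the treatment of the low modes do to that figure? With that treatment changed, the step has a barrier in free energy (low modes after Grimme, 1 atm) above the reactant at its lowest located minimum at ωB97M-V/def2-TZVP//B3LYP-D3(BJ)/def2-SVP in the gas phase that comes to 29.2 kcal/mol. Going from electronic energy to free energy (low modes after Grimme, 1 atm) at B3LYP-D3(BJ)/def2-SVP in the gas phase lowers the barrier, counted from the reactant at its lowest located minimum, by 1.1 kcal/mol.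

One choice remains, the standard state. With harmonic modes, the step has a barrier in free energy (harmonic, 1 M) above the reactant at its lowest located minimum at ωB97M-V/def2-TZVP//B3LYP-D3(BJ)/def2-SVP in the gas phase that comes to 29.7 kcal/mol. With the low modes treated as well, the hydrogen shift faces a barrier in free energy (low modes after Grimme, 1 M) above the reactant at its lowest located minimum at ωB97M-V/def2-TZVP//B3LYP-D3(BJ)/def2-SVP in the gas phase that comes to 29.2 kcal/mol.

Where does the step lead? The former H5 now stands on C8, and C5 is a methylene end. The shift has a reaction energy of 4.0 kcal/mol in electronic energy between the minima at the two ends of the path at B3LYP-D3(BJ)/def2-SVP in the gas phase. The step shows a reaction energy of 1.7 kcal/mol in electronic energy between the minima at the two ends of the path at ωB97M-V/def2-TZVP//B3LYP-D3(BJ)/def2-SVP in the gas phase.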